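The methoxy member: `CO/[CH:4]=[CH:1]/[CH:3]=[CH2:9].C=C[CH:8]=[O:7]>>C=C[C@H:8]1[C@H:4](OC)[CH:1]=[CH:3][CH2:9][O:7]1`. The methyl member: `C/[CH:4]=[CH:1]/[CH:3]=[CH2:9].C=C[CH:8]=[O:7]>>C=C[C@@H:8]1[C@@H:4](C)[CH:1]=[CH:3][CH2:9][O:7]1`. One class holds both reactions shown: taken from left to right as drawn, either one is a hetero-Diels-Alder reaction of a diene with a heterodienophile.

In both reactions the left-hand side holds two molecules. One is an open-chain diene, its four-carbon chain running C4, C1, C3, C9, with double bonds at C4-C1 and C3-C9 and a methylene end at C9. The other is an unsaturated aldehyde, its carbonyl group being C8-O7, with a vinyl group on C8. The right-hand side of each reaction holds one molecule: a six-membered ring of five carbons and one oxygen, running O7, C8, C4, C1, C3, C9 and back to O7, with the vinyl group on C8.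

The right-hand side has two bonds that the left-hand side lacks: C4-C8 forms and C9-O7 forms, and these two close the ring. C4-C1, C3-C9 and C8-O7 each drop to a single bond, and C1-C3 rises to a double bond. No pair of atoms bonded on the left-hand side is parted on the right-hand side.

The one group that is changed is a methoxy group in the methoxy member and a methyl group in the methyl member. On the left-hand side it sits on C4, the end of the diene chain opposite C9. On the right-hand side it sits on the ring carbon C4, which is bonded to C8 and C1. On each side, it stands directly on an atom whose bonds change.

The same structures, those optimised at B3LYP-D3(BJ)/def2-SVP, are used at both levels; only the level changes; the reaction energies stay electronic and in the gas phase; lower means further towards the negative; at 1.0 kcal/mol or less apart, two reaction energies are too close to call; one definition serves both members: right-hand side less left-hand side, taken between the separate, relaxed molecules of the two sides. For the reaction energy at B3LYP-D3(BJ)/def2-SVP the calculation returns -14.9 kcal/mol for the methoxy member and -20.3 kcal/mol for the methyl member, so that the methyl member lies 5.4 kcal/mol lower. At B3LYP-D3(BJ)/def2-TZVP the methoxy member shows a reaction energy of -8.9 kcal/mol, the methyl member one of -13.5 kcal/mol; the difference comes to 4.6 kcal/mol, and the lower value belongs to the methyl member. Subtracting the methoxy member's reaction energy from the methyl member's gives the energy of a formal exchange: the methyl member's reaction forwards, the methoxy member's backwards. The methoxy member's reaction energy shifts by +6.0 kcal/mol between B3LYP-D3(BJ)/def2-SVP and B3LYP-D3(BJ)/def2-TZVP; the methyl member's shifts by +6.8 kcal/mol; that takes the difference from -5.4 kcal/mol to -4.6 kcal/mol: a change of 0.8 kcal/mol. From 530 reactions of this class 527 pairs were formed and counted: one reaction energy shifts by 6.7 kcal/mol and a pair's difference by 0.4 kcal/mol (median sizes); in eight pairs out of ten the difference changes by 1.0 kcal/mol at most; a lower member can be named at B3LYP-D3(BJ)/def2-SVP in 381 pairs: at B3LYP-D3(BJ)/def2-TZVP the same member is lower in 360, the other in 2, and the call is too close in 19; this pair was itself counted. Looking ahead to the next pair of this class, the difference at B3LYP-D3(BJ)/def2-SVP is kept as the estimate at B3LYP-D3(BJ)/def2-TZVP, with 1.0 kcal/mol either way covering eight cases out of ten; of the 381 ranked pairs the ranking survives in 360; one reaction energy alone shifts by 6.7 kcal/mol in the median, at least double the 0.4 kcal/mol of a difference; whether either level is right in itself, these counts do not say. This pair: a change of 0.8 kcal/mol in the difference, within the 1.0 kcal/mol that covers eight pairs in ten; and the methyl member keeps the lower reaction energy from B3LYP-D3(BJ)/def2-SVP to B3LYP-D3(BJ)/def2-TZVP.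

How often such an estimate holds was counted on some computed cases of the class; for further cases it may hold less often.

With the geometries unchanged, a better level, ωB97M-V/def2-TZVP, gives reaction energies of -18.0 kcal/mol for the methoxy member and -22.5 kcal/mol for the methyl member.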